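In `COc1cccc(/[CH:4]=[CH:8]/[CH2:2][O:3][C:6]#[N:9])c1>>COc1cccc([C@@H:4]([CH:8]=[CH2:2])[N:9]=[C:6]=[O:3])c1` the bond to be made is N9-C4 and the bond to be broken is O3-C2. As drawn, from left to right, this step is a [3,3]-sigmatropic rearrangement of an allylic cyanate or thiocyanate to an isocyanate or isothiocyanate. The reactant `COc1cccc(/[CH:4]=[CH:8]/[CH2:2][O:3][C:6]#[N:9])c1` carries a benzene ring with a methoxy group and, meta to that group, an unsaturated three-carbon chain. The ring is bonded to C4, which bears one hydrogen and is doubly bonded to C8. C8 also bears one hydrogen, and the double bond is drawn trans, with the aryl ring on C4 opposite C2 on C8. C2 is a methylene carbon bonded to C8 and O3. O3 is bonded to C6, and C6 is triply bonded to the terminal nitrogen N9. In the reactant, C4, C8, C2, O3, C6 and N9 form an open chain with C4 and N9 at its two ends. At the saddle point the reacting atoms form a ring of six atoms. Four further bonds change order: C8-C4 drops to a single bond, C2-C8 rises to a double bond, C6-O3 rises to a double bond, and N9-C6 drops to a double bond. The methoxy group and the benzene ring are not among the reacting atoms. In the product `[CH2:2]=[CH:8][C@@H:4]([N:9]=[C:6]=[O:3])c1cccc(OC)c1`, C4 is a stereocentre bearing the aryl ring, one hydrogen, N9 and a vinyl group made up of C8 and C2, with C2 now a terminal methylene carbon. N9, C6 and O3 make up the isocyanate group. The geometries come from B3LYP-D3(BJ)/def2-SVP; the barriers, electronic energies in the gas phase, count from the reactant at its lowest located minimum. From B3LYP/def2-SVP to B3LYP-D3(BJ)/def2-SVP this step's barrier goes from 15.1 kcal/mol to 12.4 kcal/mol: by -2.7 kcal/mol. Its class, 165 steps computed alike, has a median of -1.8 kcal/mol for that change, with eight of ten from -2.7 kcal/mol to -0.8 kcal/mol: this step lies at the lower edge of that span. The barrier at B3LYP/def2-SVP with the class's median added came within 1.0 kcal/mol of the barrier at B3LYP-D3(BJ)/def2-SVP in eight of ten or more of these steps: allow for as much on a next step of the class. This step's own sum, 13.3 kcal/mol, misses its barrier at B3LYP-D3(BJ)/def2-SVP by 0.9 kcal/mol: within the allowance; without the median added the miss is 2.7 kcal/mol; this step is itself among the 165 steps counted.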